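On seeing `C[CH2:9][C:1](=O)[CH:7](C)[CH2:6][OH:2]` drawn beside `C[CH:7]=[C:1]=O`, `[CH2:6]=[O:2]` and `C[CH3:9]`, the forecaster pictured a fragmentation into three closed-shell molecules through a cyclic transition state. The drawn structures fix the bookkeeping. The hydroxyl hydrogen H2 leaves O2 and is taken up by the ethyl carbon C9. C9-C1 breaks, and C7-C6 breaks. C6 and O2 end up in the formaldehyde, C7 and C1 in the ketene, C9 and H2 in the ethane. The labelled reaction is `C[CH2:9][C:1](=O)[CH:7](C)[CH2:6][OH:2]>>C[CH:7]=[C:1]=O.[O:2]=[CH2:6].C[CH3:9]`.

The forecaster reasoned that the hydrogen would be delivered to an alkyl carbon that accepts it poorly. It reasoned further that the departing primary alkyl group would find no support for the character that it should acquire while leaving. The forecaster argued that three bonds would have to stretch while a single one forms. It thought that the ketene among the products should be costly to make. The forecaster concluded that the barrier would be raised by all of this, and it expected the saddle point to lie late. The forecaster inferred that the breaking bonds would then be advanced there, and that the new bond from C9 to H2 should already be fairly short.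

The geometry comes before any energy. In the optimised saddle point the reacting atoms form a ring of six atoms. The hydrogen in flight is found between its two partners, with C9-H2 measuring 1.25 Å at the transition state and O2-H2 measuring 1.41 Å. For the new bond to carbon, the forecast of 1.45 Å for C9-H2 is 0.20 Å longer than the calculated value. The reference for that contact is C9-H2 measuring 1.10 Å at the product end of the path.

The next bond to ask about is the one between the ethyl group and the carbonyl carbon. The calculation starts from C9-C1 measuring 1.53 Å at the reactant end of the path and arrives at C9-C1 measuring 2.40 Å at the transition state. The forecast of 2.15 Å for C9-C1 is 0.25 Å shorter than the calculated value.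

The other breaking carbon-carbon bond has its own numbers: the path begins with C7-C6 measuring 1.55 Å at the reactant end of the path, and the saddle point has C7-C6 measuring 1.68 Å at the transition state. Set side by side, C7-C6 at the transition state, 1.68 Å, is shorter than C9-C1, 2.40 Å.

How far has each bond come in electronic terms? A convention is needed here: by bond order is meant the Wiberg bond order in the IAO basis, by charge the IAO charge, at B3LYP-D3(BJ)/def2-SVP. On this scale C9-C1 has made 78% of its change in bond order at the transition state, and O2-H2 has made 70% of its change in bond order. For the forming bond, C9-H2 has made 64% of its change in bond order. By the same count, C7-C6 has made 21% of its change in bond order. Regarding the sequence, along the path C7-C6 lags behind C9-C1, and along the path O2-H2 and C9-H2 change together. Over the whole set, on average the four forming and breaking bonds stand at 58% of their change in bond order at the transition state. As to where the saddle point stands on the path, the blind forecast that the transition state would be late does not hold: the saddle point is central.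

What remains is the height of the climb. For the energies, the level is M06-2X/def2-TZVP//B3LYP-D3(BJ)/def2-SVP in the gas phase and the energies are given in electronic energy, unless something else is named; a barrier is counted from the minimum at the reactant end of the path. The products of the fragmentation are reached with a reaction energy in electronic energy between the minima at the two ends of the path at M06-2X/def2-TZVP//B3LYP-D3(BJ)/def2-SVP in the gas phase that comes to 39.7 kcal/mol. The saddle point itself stands for an 88.8 kcal/mol barrier in electronic energy above the minimum at the reactant end of the path at M06-2X/def2-TZVP//B3LYP-D3(BJ)/def2-SVP in the gas phase. On this quantity, the blind forecast of 68.0 kcal/mol for the barrier in electronic energy above the minimum at the reactant end of the path at M06-2X/def2-TZVP//B3LYP-D3(BJ)/def2-SVP in the gas phase lies 20.8 kcal/mol under the calculated value.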